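`CC[C:5]([C+](C(F)(F)F)[CH:6]=[CH2:8])=[CH2:2]`

Which bonds between C8, C2, C6 and C5 have to be made and broken in `CC[C:5]([C+](C(F)(F)F)[CH:6]=[CH2:8])=[CH2:2]>>CC[C:5]1=C(C(F)(F)F)[CH+:6][CH2:8][CH2:2]1`? The step drawn here, read from left to right, is a 4 pi electrocyclic ring closure of a pentadienyl cation. Take the left side with me, one atom at a time. You have an open chain of five carbons carrying a formal positive charge. The charged carbon stands in the middle of that chain; it has no label here, and it carries the trifluoromethyl group. On one side of it stands C5, which bears an ethyl group and is doubly bonded to the methylene end C2. On the other side stands C6, which bears one hydrogen and is doubly bonded to the methylene end C8. What about the two ends of the chain? C2 and C8 each carry two hydrogens and no other group. So what is there to make? One bond: C8-C2 forms, between those two methylene ends. And what gives way? No pair of atoms comes apart here. C8-C6 drops to a single bond, and C5-C2 drops to a single bond. What is new on the right side, then? You now have a five-membered ring made of C5, C2, C8, C6 and the carbon with the trifluoromethyl group. Inside that ring, a double bond joins C5, which still bears its ethyl group, to the trifluoromethyl carbon, and the formal positive charge stands on C6, which keeps its one hydrogen. Gas phase, electronic energies, barriers from the reactant at its lowest located minimum; the geometries come from B3LYP-D3(BJ)/def2-SVP. From B3LYP-D3(BJ)/def2-SVP to B3LYP-D3(BJ)/def2-TZVP this step's barrier goes from 1.1 kcal/mol to 0.9 kcal/mol: by -0.2 kcal/mol. For that change the class's median is 0.0 kcal/mol over 188 steps computed alike; eight of ten lie between -0.8 kcal/mol and +0.4 kcal/mol; this step lies inside that span. A small median move, 0.0 kcal/mol: what counts on a next step of this class computed alike is the allowance, 0.8 kcal/mol around the barrier at B3LYP-D3(BJ)/def2-SVP with the median added: it held in eight of ten or more of these steps. This step's own sum, 1.1 kcal/mol, misses its barrier at B3LYP-D3(BJ)/def2-TZVP by 0.2 kcal/mol: within the allowance; without the median added the miss is 0.2 kcal/mol; this step is itself among the 188 steps counted.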